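Question: in `[CH2:8]=[S+:1][O-:7].C[C:5](C)=[CH:9]c1ncco1>>C[C:5]1(C)[CH2:8][S:1][O:7][C@@H:9]1c1ncco1`, with C8-C5 and O7-C9 to be made, what does each reacting atom carry, what is new in the product, and what barrier does the step have? As drawn, from left to right, this step is a 1,3-dipolar cycloaddition of a sulfine (a thiocarbonyl oxide) to an alkene.

The bonds to make are C8-C5 and O7-C9, and these two bonds form in the same step. No bond breaks outright. C8-S1 drops to a single bond, and C5-C9 drops to a single bond. S1-O7 is drawn as a single bond on both sides of the arrow.

The sulfine `[CH2:8]=[S+:1][O-:7]` is a chain of three heavy atoms: C8 is a methylene end bearing two hydrogens, S1 stands in the middle with the formal positive charge, and O7 stands at the other end with the formal negative charge. The alkene `C[C:5](C)=[CH:9]c1ncco1` has its double bond between C5 and C9. C5 bears two methyl groups. C9 bears one hydrogen and an oxazole ring, joined through the ring carbon that stands between the ring nitrogen and the ring oxygen. None of the bonds of the oxazole ring changes. The methylene end C8 meets C5, the carbon with the two methyl groups, and O7 meets C9, the carbon with the oxazole ring.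

The product `C[C:5]1(C)[CH2:8][S:1][O:7][C@@H:9]1c1ncco1` holds a new five-membered ring of C5, C8, S1, O7 and C9, with sulfur and oxygen bonded to each other in it. C5 now bears its two methyl groups, C8 and C9. C9 bears O7, its hydrogen, C5 and the oxazole ring, and it is drawn as a defined stereocentre. S1 and O7 carry no formal charge.

At the saddle point the reacting atoms form a ring of five atoms, and the transition state is exo.

Gas phase, electronic energies, barriers from the separated molecules; the geometries come from B3LYP-D3(BJ)/def2-SVP. Between M06-2X/def2-TZVP and ωB97M-V/def2-TZVP this step's barrier moves by +0.9 kcal/mol: from 19.7 kcal/mol to 20.6 kcal/mol. That move has a median of +0.3 kcal/mol in its class (423 steps computed alike) and runs from -0.3 kcal/mol to +0.8 kcal/mol in eight of ten: this step lies over the upper end of that span. The class's median move, +0.3 kcal/mol, is small: what counts on a next step of this class computed alike is the allowance: the barrier at M06-2X/def2-TZVP with the median added came within 0.6 kcal/mol of the barrier at ωB97M-V/def2-TZVP in eight of ten or more of these steps. For this step too the sum came within the allowance: 20.0 kcal/mol, 0.6 kcal/mol from its barrier at ωB97M-V/def2-TZVP.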